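`N#C[c:6]1[cH:1][cH:7]o[cH:2]1.C[C:9]([N+](=O)[O-])=[CH2:3]`

At the saddle point the reacting atoms C7, C1, C6, C2, C9 and C3 form a ring of six atoms, and the approach is endo. Four of these atoms come from the furan `N#Cc1ccoc1`, written with labels as `N#C[c:6]1[cH:1][cH:7]o[cH:2]1`. There C7 and C2 are the two carbons next to the ring oxygen, C6 bears the cyano group, and C1 lies between C6 and C7. The other two atoms belong to the nitroalkene `C=C(C)[N+](=O)[O-]`, with labels `C[C:9]([N+](=O)[O-])=[CH2:3]`. In it C3 is the methylene end, and C9 carries both the methyl group and the nitro group.

The drawn structures fix the bond changes. C7-C3 forms and C2-C9 forms, which closes an oxygen-bridged bicycle, `C[C@:9]1([N+](=O)[O-])[CH2:3][C@H:7]2[CH:1]=[C:6](C#N)[C@@H:2]1O2`. C7-C1 drops to a single bond, C6-C2 drops to a single bond, and C3-C9 drops to a single bond. C1-C6 rises to a double bond, so the cyano group ends on an alkene carbon of the product. The substituted carbon C9 is joined to C2, the furan carbon adjacent to the cyano-bearing C6, while the methylene carbon C3 is joined to C7.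

How high is the saddle point of this step, and how much energy does the addition release? A convention is needed before any value is quoted: barriers are counted from the separated molecules; unless something else is named they are given in electronic energy, in the gas phase, at B3LYP-D3(BJ)/def2-SVP. The saddle point and the minima on both sides were optimised at that level, and every other level enters as a single point on those structures. For the geometry's own level the calculation finds a barrier of 15.9 kcal/mol in electronic energy above the separated molecules at B3LYP-D3(BJ)/def2-SVP in the gas phase. The addition itself comes with a reaction energy of -10.7 kcal/mol in electronic energy between the separate, relaxed molecules of the two sides at B3LYP-D3(BJ)/def2-SVP in the gas phase.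

What do the other two levels give for the same step? One of them yields a barrier of 25.0 kcal/mol in electronic energy above the separated molecules at B3LYP/6-31G(d)//B3LYP-D3(BJ)/def2-SVP in the gas phase. As a shift, set against B3LYP-D3(BJ)/def2-SVP, B3LYP/6-31G(d)//B3LYP-D3(BJ)/def2-SVP raises the barrier, counted from the separated molecules, by 9.1 kcal/mol, both in electronic energy in the gas phase. Its companion value is a reaction energy of -3.0 kcal/mol in electronic energy between the separate, relaxed molecules of the two sides at B3LYP/6-31G(d)//B3LYP-D3(BJ)/def2-SVP in the gas phase. The remaining level returns a barrier of 20.8 kcal/mol in electronic energy above the separated molecules at ωB97M-V/def2-TZVP//B3LYP-D3(BJ)/def2-SVP in the gas phase, along with a reaction energy of -14.6 kcal/mol in electronic energy between the separate, relaxed molecules of the two sides at ωB97M-V/def2-TZVP//B3LYP-D3(BJ)/def2-SVP in the gas phase. For this last pair of levels, set against B3LYP-D3(BJ)/def2-SVP, ωB97M-V/def2-TZVP//B3LYP-D3(BJ)/def2-SVP raises the barrier, counted from the separated molecules, by 4.8 kcal/mol, both in electronic energy in the gas phase.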